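The forecaster thought the furan would be a reluctant partner in this step: `c1(Sc2c(cccc2)OC)cc(C(F)(F)F)c(cc1)/[CH:3]=[CH:9]/C(N1CCC(CC1)C(O)=O)=O.[cH:8]1[cH:6][cH:5][cH:1]o1>>C([C@@H:9]1[C@H:8]2[CH:6]=[CH:5][C@H:1](O2)[C@H:3]1c1ccc(Sc2ccccc2OC)cc1C(F)(F)F)(=O)N1CCC(CC1)C(O)=O`. The forecaster had the structures, the bonds that change, the method and the questions, but no number.

The reaction is a Diels-Alder reaction.

Which bonds must change? C3 carries the substituted aryl ring, and C9 carries the amide carbonyl. In the furan, C1 and C8 are the two carbons next to the oxygen. Two bonds form, C3-C1 and C9-C8, and in the product the oxygen bridges C1 and C8. C3-C9 turns into a single bond, C1-C5 and C6-C8 drop to single bonds, and C5-C6 rises to a double bond.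

How high should the barrier be? The forecaster reasoned that the furan would give up the stabilisation of its ring. It reasoned that the amide would be only a moderate acceptor because the nitrogen lone pair would feed its carbonyl. The forecaster thought the disubstituted alkene would be hindered and would lose conjugation with the aryl ring. The trifluoromethyl group should help by making the alkene more electron-poor. The forecaster expected contact between the furan and the large substrate to lower the electronic barrier noticeably. The forecaster guessed a single figure for the barrier.

Which new bond should be shorter at the saddle point? The forecaster reasoned that the amide would polarise the alkene and make C3 the electrophilic end. That should favour earlier bonding at C3-C1. The aryl ring on C3 could instead favour bonding at C9. The forecaster judged that these effects would partly cancel. It concluded that polarisation would win slightly, with C3-C1 a little shorter than C9-C8. The lost stabilisation of the furan ring should make the transition state fairly late.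

What does the calculation find for the energy? The energies and structures were obtained with OrbMol v2 (a neural network potential). The potential aims to copy ωB97M-V with def2-TZVPD. Geometries and energies both carry a correction from a small network taught on similar steps at the potential's target DFT level. The measure is gas-phase electronic energy, from the separate molecules. Across the whole step the calculation shows a reaction energy that comes to -10.4 kcal/mol between the isolated, relaxed molecules of both sides. The step itself has an activation barrier of 19.5 kcal/mol. The blind forecast of 21.0 kcal/mol for the barrier came out 1.5 kcal/mol too high. A single starting conformer stands behind the barrier.

How far have the bonds changed at the saddle point? Charges and Wiberg bond orders are from GFN2-xTB. The two new bonds appear as C3-C1 with a bond order of 0.37 at the saddle and C9-C8 with a bond order of 0.37. The alkene bond stands as C3-C9 with a bond order of 1.39. In the furan ring the computed structure has C1-C5 with a bond order of 1.29, C6-C8 with a bond order of 1.30 and C5-C6 with a bond order of 1.56. The furan has given up electron density at the transition state, and the substrate has taken up electron density at the saddle point.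

How long are the two forming bonds at the saddle point? For scale, the calculation yields C3-C1 of length 1.57 Å at the product end of the path and C9-C8 measuring 1.57 Å at the product end of the path. The transition state has C3-C1 measuring 2.09 Å. The guess of 2.14 Å for C3-C1 proved 0.05 Å too long. Its partner bond shows a C9-C8 distance of 2.12 Å in the transition structure. The forecast of 2.27 Å for C9-C8 turned out 0.15 Å too long. The carbonyl group on the alkene lies away from the diene (exo), and the other approach is not told here.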